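`Fc1ccc([N:4]=[N+:9]=[N-:3])cc1.CC(C)[C:6]#[C:1]C`

How high is the barrier for this azide and this alkyne, and how far does the number differ from one level of theory to the next?

Begin with the ring of atoms in which the bonds change: N4, N9, N3, C6 and C1 make up a ring of five atoms at the saddle point of the step `Fc1ccc([N:4]=[N+:9]=[N-:3])cc1.CC(C)[C:6]#[C:1]C>>CC(C)[c:6]1[n:3][n:9][n:4](-c2ccc(F)cc2)[c:1]1C`. Read the left side with care. N4 is the azide nitrogen that carries the fluorophenyl ring, N9 is the middle nitrogen and N3 is the terminal one. In the alkyne, C1 carries the methyl group and C6 carries the isopropyl group. Two bonds form: N4-C1 and N3-C6. The right side therefore has the aryl-bearing nitrogen bonded to the methyl-bearing carbon, and the terminal nitrogen bonded to the isopropyl-bearing carbon.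

The step drawn here, read from left to right, is a 1,3-dipolar cycloaddition of an azide to an alkyne.

The saddle point and the minima on both sides were optimised at B3LYP-D3(BJ)/def2-SVP in gas phase. Each of the other two levels is a single point on those geometries. Three things are open, then. How high is the barrier at the level that supplied the geometries? What do the other levels give on the same structures? How far does each of them stand from that first value?

Here the level is B3LYP-D3(BJ)/def2-SVP in the gas phase, energies are told in electronic energy and a barrier is measured from the separated molecules, save where something else is named.

This step carries a barrier of 14.2 kcal/mol in electronic energy above the separated molecules at B3LYP-D3(BJ)/def2-SVP in the gas phase. The whole conversion, from `[N-]=[N+]=Nc1ccc(F)cc1` and `CC#CC(C)C` to `Cc1c(C(C)C)nnn1-c1ccc(F)cc1`, comes out with a reaction energy of -69.4 kcal/mol in electronic energy between the separate, relaxed molecules of the two sides at B3LYP-D3(BJ)/def2-SVP in the gas phase.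

Now change the functional and keep the basis set. On the same structures, the calculation arrives at a barrier of 18.8 kcal/mol in electronic energy above the separated molecules at ωB97X-D/def2-SVP//B3LYP-D3(BJ)/def2-SVP in the gas phase. For the two ends of the step, the same single points give a reaction energy of -76.8 kcal/mol in electronic energy between the separate, relaxed molecules of the two sides at ωB97X-D/def2-SVP//B3LYP-D3(BJ)/def2-SVP in the gas phase. How far does that barrier stand from the first one? With B3LYP-D3(BJ)/def2-SVP as the reference, ωB97X-D/def2-SVP//B3LYP-D3(BJ)/def2-SVP gives a barrier, counted from the separated molecules, that is 4.6 kcal/mol higher, in electronic energy in the gas phase.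

The remaining level brings another functional and another basis set as well. Here the saddle point comes out with a barrier of 20.2 kcal/mol in electronic energy above the separated molecules at ωB97M-V/def2-TZVP//B3LYP-D3(BJ)/def2-SVP in the gas phase. Its two ends are separated by a reaction energy of -70.7 kcal/mol in electronic energy between the separate, relaxed molecules of the two sides at ωB97M-V/def2-TZVP//B3LYP-D3(BJ)/def2-SVP in the gas phase. One distance is left to ask about, the one between this barrier and the first. With B3LYP-D3(BJ)/def2-SVP as the reference, ωB97M-V/def2-TZVP//B3LYP-D3(BJ)/def2-SVP gives a barrier, counted from the separated molecules, that is 6.0 kcal/mol higher, in electronic energy in the gas phase.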